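In the reaction as drawn, `CO[C:8]1=[CH:2][CH:5]=[CH:1][C@H:7]1[SiH3:9]>>CO[C:8]1=[CH:7][C@H:1]([SiH3:9])[CH:5]=[CH:2]1`, the silyl group stands on C7 and the methoxy group stands on C8, the ring neighbour of C7 on one side; on the other side lies C1, which bears a hydrogen. The step drawn here, read from left to right, is a [1,5]-sigmatropic shift of a silyl group around a cyclopentadiene ring.

The reactant `CO[C:8]1=[CH:2][CH:5]=[CH:1][C@H:7]1[SiH3:9]` has a ring of five carbon atoms with two double bonds, and it carries a methoxy group and a silyl group. C7 is the one ring carbon with four single bonds: to C1, to C8, to silicon and to a hydrogen. It is also the stereocentre of the reactant as drawn. The two ring double bonds are C2-C8 and C1-C5, and the single bond C5-C2 joins them. C8 bears the methoxy oxygen and carries no hydrogen, while C1, C2 and C5 each bear one hydrogen.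

In this step the Si9-C7 bond breaks and the Si9-C1 bond forms, so silicon passes from C7 to a carbon directly bonded to it. C1-C5 drops to a single bond, and C2-C8 drops to a single bond. C7-C8 rises to a double bond, and C5-C2 rises to a double bond. The product `CO[C:8]1=[CH:7][C@H:1]([SiH3:9])[CH:5]=[CH:2]1` has its new ring double bonds at C7-C8 and C5-C2. C1 now bears the silyl group and a hydrogen and is the stereocentre, and C7 now bears a lone hydrogen. The methoxy group is on C8 in both structures, and silicon has its three hydrogens in both.

Electronic energies in the gas phase, barriers from the reactant at its lowest located minimum; both levels on geometries from B3LYP-D3(BJ)/def2-SVP. 17.2 kcal/mol at B3LYP/def2-SVP, 17.0 kcal/mol at B3LYP-D3(BJ)/def2-SVP: this step's barrier moves by -0.2 kcal/mol between the two. That move has a median of -0.4 kcal/mol in its class (212 steps computed alike) and runs from -1.1 kcal/mol to +0.4 kcal/mol in eight of ten: this step lies inside that span. A small median move, -0.4 kcal/mol: on a next step of this class computed alike allow for 0.8 kcal/mol around the barrier at B3LYP/def2-SVP with the median added: so near the sum came to the barrier at B3LYP-D3(BJ)/def2-SVP in eight of ten or more of these steps. For this step too the sum came within the allowance: 16.8 kcal/mol, 0.2 kcal/mol from its barrier at B3LYP-D3(BJ)/def2-SVP.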